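`c1cc2c(nccc2NCCCN[CH2:2][c:6]2sc(-c3ccc(F)cc3)c[cH:8]2)cc1Cl.c1cc2C([N:3]([O:7])C(=O)c2cc1)=O`

The forecaster thought of C2 on seeing this reaction: `c1cc2c(nccc2NCCCN[CH2:2][c:6]2sc(-c3ccc(F)cc3)c[cH:8]2)cc1Cl.c1cc2C([N:3]([O:7])C(=O)c2cc1)=O>>c1(Cl)cc2c(c(ccn2)NCCCN[CH:2][c:6]2sc(c[cH:8]2)-c2ccc(F)cc2)cc1.c1cc2c(cc1)C([N:3](C2=O)[OH:7])=O`. The forecaster was given the structures, the bonds that change, the method and what was asked, but no number. The drawing shows a hydrogen atom transfer to the phthalimide N-oxyl radical.

What sits on C2? It carries two hydrogens, the amine nitrogen and the thiophene carbon C6. In the products C2-H2 is lost and H2-O7 is a new bond.

Now follow the forecast. The forecaster reasoned that C2 was doubly activated. It expected the nitrogen lone pair to stabilise the radical developing on C2. It also expected delocalisation into the thiophene ring through C6 and C8 to help. The forecaster concluded that C2-H2 should be clearly weaker than the H2-O7 bond formed in the product. The step should therefore release energy.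

What else might ease the transfer? The forecaster argued that the two carbonyl groups would make the oxyl electrophilic. Polar charge transfer toward the oxygen should then stabilise the transition state. The forecaster judged that both effects pointed to a low intrinsic barrier.

And what might push back? The forecaster reasoned that the nitrogen-oxygen system of the oxyl was itself stabilised. Some of that stabilisation would be lost at the saddle point. Transfers between carbon and oxygen should also carry a real intrinsic barrier. Part of the binding between the partners would have to be given up to align the carbon, hydrogen and oxygen atoms. Loss of zero-point energy in the stretching mode should lower the free barrier. The tighter arrangement should raise it slightly. The forecaster concluded with one value for the barrier.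

What about the shape? The forecaster reasoned that an exothermic step should have a somewhat early transition state. It expected C2-H2 to be stretched only moderately. It expected H2-O7 to be the longer of the two.

Now to the calculation. Energies are gas-phase free energy (298 K, 1 atm, low modes treated after Grimme), measured from the complex of the two partners. The neural network potential OrbMol v2 supplied both geometries and energies. The potential imitates ωB97M-V/def2-TZVPD. The electronic energies were corrected by a small network trained on like steps at the potential's target DFT level. For the step as a whole, you get a -7.8 kcal/mol reaction energy from start to end of the path, with the products still together as one complex. How high is the climb? The calculation puts the step at an activation barrier of 10.4 kcal/mol. The blind forecast of 10.0 kcal/mol for the barrier proved 0.4 kcal/mol too low. The barrier is counted from a single conformer and arrangement of the partners, and a lower one may exist.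

Now the geometry, with the neighbouring bonds to begin. At the ring you have C6-C2 measuring 1.50 Å at the path's start, C6-C2 at 1.48 Å in the transition structure and C6-C2 at 1.39 Å at the path's product end. Inside the ring stand C8-C6 at 1.36 Å at the start of the path, C8-C6 at 1.37 Å in the transition structure and C8-C6 at 1.42 Å at the path's product end. The oxyl side shows N3-O7 at 1.25 Å at the path's reactant end, N3-O7 at 1.31 Å in the transition structure and N3-O7 at 1.36 Å at the path's product end.

How far has the breaking bond stretched? Here you have C2-H2 at 1.10 Å at the reactant end of the path, and next comes C2-H2 at 1.23 Å at the transition state. The forecast of 1.25 Å for C2-H2 turned out 0.02 Å too long.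

And the bond being made? You find an H2-O7 length of 0.98 Å in the path's last minimum, and next to it H2-O7 at 1.43 Å at the transition state. The guess of 1.30 Å for H2-O7 ended up 0.13 Å too short. Not drawn is a hydrogen bond at the transition state and at the end, from a hydrogen on nitrogen that stays on its atom to O7. The saddle point lies below the separated partners. The thermal terms come from the potential without the correction.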